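The question: what barrier does the calculation give for the step `CC[CH:7]=[N+:3]=[N-:4].C[C:2](C)=[CH2:8]>>CC[C@H:7]1[N:3]=[N:4][CH2:8][C:2]1(C)C`, and what is to be allowed for on a next step of its class? On the left, an ethyl group and one hydrogen sit on C7, the carbon end of the diazo compound, while the alkene carries two methyl groups on C2 and two hydrogens on C8, its methylene end. As drawn, from left to right, this step is a 1,3-dipolar cycloaddition of a diazo compound to an alkene. The diazo compound brings the chain of three atoms C7, N3 and N4: C7 is doubly bonded to N3, N3 is doubly bonded to N4, N3 has a formal positive charge and the terminal atom N4 a formal negative charge. The alkene brings C2 and C8, joined by a double bond. Two bonds form between the molecules: C7-C2 joins the carbon with the ethyl group to the carbon with the two methyl groups, and N4-C8 joins the terminal nitrogen to the methylene end. C7-N3 drops to a single bond, and so does C2-C8. N3-N4 is drawn as a double bond on both sides of the arrow. At the transition state, the reacting atoms form a ring of five atoms. The product is a neutral five-membered ring with no formal charges: C7 now bears the ethyl group and one hydrogen and is a stereocentre, C2 bears its two methyl groups between C7 and C8, and N3 and N4 each have one carbon neighbour. Counted from the separated molecules: electronic energies, gas phase, geometries from B3LYP-D3(BJ)/def2-SVP throughout. -8.2 kcal/mol: by so much this step's barrier moves from B3LYP/def2-SVP, 22.7 kcal/mol, to B3LYP-D3(BJ)/def2-SVP, 14.5 kcal/mol. The 633 steps of its class computed alike show -8.4 kcal/mol in the median for that change, eight of ten between -10.2 kcal/mol and -6.8 kcal/mol: this step lies inside that span. A next step of this class computed alike: its barrier at B3LYP/def2-SVP plus the class's median, give or take 1.8 kcal/mol, is what to expect at B3LYP-D3(BJ)/def2-SVP: it held in eight of ten or more of these steps. Tried on this step: 14.3 kcal/mol expected, 14.5 kcal/mol found at B3LYP-D3(BJ)/def2-SVP: off by 0.2 kcal/mol, inside the allowance.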